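Take this step and look at the groups on and next to its reacting atoms: `C[Si](C)(C)C[N+:5]([CH-:1][C:3](C)=[CH2:7])=[CH2:9]>>C[Si](C)(C)C[N:5]1[CH:1]=[C:3](C)[CH2:7][CH2:9]1`. The step drawn here, read from left to right, is a 1,5-electrocyclisation of a C-vinyl azomethine ylide.

What sits at the two ends of the chain on the left? C9 is a methylene end, joined by a double bond to N5, and C7 is a second methylene end, joined by a double bond to C3. And what lies between those ends? N5 bears the formal positive charge and a trimethylsilylmethyl group, C1 is a carbon with one hydrogen and the formal negative charge, and C3 bears a methyl group. You are looking at one open-chain molecule with its two opposite formal charges on neighbouring atoms.

And the right side? The product is one neutral molecule with a five-membered ring that contains a single nitrogen. Which atoms make up that ring? N5, C1, C3, C7 and C9. Which bond is new? C9-C7 forms, and it closes the ring. Which bonds are gone? No pair of bonded atoms comes apart; what you lose are two double bonds as drawn. N5-C9 drops to a single bond, and C3-C7 drops to a single bond. In exchange, C1-C3 rises to a double bond, and N5 and C1 carry no formal charge on the product side.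

The class is one in which one molecule becomes another; the two reaction energies told here are taken between the reactant and the product, each at its lowest located minimum, as the product side's energy less the reactant side's; everything here is at B3LYP-D3(BJ)/def2-SVP in the gas phase, the geometries and harmonic frequencies too. A correction of +1.5 kcal/mol leads from this step's reaction energy of -35.3 kcal/mol in electronic energy to -33.8 kcal/mol with zero-point energy. Zero-point energy is what vibrations hold even at absolute zero; no molecule is gained or lost here, so the correction reflects stiffer or softer vibrations, not more or fewer of them. Taking every class together, over 14,077 computed steps in which one molecule becomes another, none larger than 26 non-hydrogen atoms, the median of the corrections is 0.0 kcal/mol and four in five fall between -0.9 kcal/mol and +1.8 kcal/mol; where no class is known, nothing is added to the electronic reaction energy; keep a margin of 1.8 kcal/mol. The 124 steps counted for this class have their median correction at +2.1 kcal/mol, and four in five of the corrections lie between +1.8 kcal/mol and +2.5 kcal/mol; this step lies under that range. The reaction energy with zero-point energy of a further step of this class is estimated by its electronic reaction energy plus 2.1 kcal/mol, the margin being 0.4 kcal/mol, that range's farthest reach from its median; it is the correction's spread that the margin measures: how accurate the reaction energy is at this level is another matter. On this step the coarser rule adds nothing: -35.3 kcal/mol against -33.8 kcal/mol computed, 1.5 kcal/mol apart, inside the coarser rule's margin of 1.8 kcal/mol. With the class's median instead, -35.3 kcal/mol plus 2.1 kcal/mol makes -33.2 kcal/mol, 0.6 kcal/mol away from the computed -33.8 kcal/mol, outside the class's margin of 0.4 kcal/mol; of the two the class's rule lands nearer.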